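Start with the groups on and next to the reacting atoms, as the drawing gives them: `COc1ccc([C:6](=[CH2:5])[CH2:3][O:8][C:7](SC)=[S:4])cc1>>COc1ccc([C:6]([CH2:5][S:4][C:7](SC)=[O:8])=[CH2:3])cc1`. The step drawn here, read from left to right, is a [3,3] rearrangement of an O-allylic thiono compound to the S-allylic thiolo compound, drawn as one step.

In the reactant, C6 is an alkene carbon that carries the para-methoxyphenyl group, and its double bond runs to C5, a methylene end with two hydrogens and nothing else on it. C6 is also joined to another methylene carbon, C3, and C3 bears the oxygen O8. This oxygen links C3 to C7, the carbon of the thiocarbonyl unit. C7 has a double bond to the sulfur S4 and a single bond to the sulfur of a methylthio group. S4 and C5 have no bond between them in the reactant.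

Two bonds are drawn as made or broken: S4-C5 forms and O8-C3 breaks. At the heteroatom end, C7-O8 rises to a double bond and S4-C7 drops to a single bond. In the carbon chain, C3-C6 rises to a double bond and C6-C5 drops to a single bond.

The product is a carbonyl compound. Its carbon C7 has a double bond to O8 and is flanked by two sulfur atoms, S4 and the one of the methylthio group. S4 joins C7 to C5, and C5 is a methylene carbon on C6. C3 is the new methylene end of the alkene.

The zero of every barrier is the reactant at its lowest located minimum; one level serves throughout, B3LYP-D3(BJ)/def2-SVP, and the energies are electronic; nothing was optimised in a solvent model: the gas-phase geometries are kept, and the energy in such a model is computed on them as they are. In the gas phase this step's barrier is 26.1 kcal/mol; in a conductor-like polarizable continuum model of acetonitrile it is 24.1 kcal/mol; that makes a shift of -2.0 kcal/mol. Across the 367 steps counted in this class, the median shift of the barrier is -1.6 kcal/mol; eight of ten lie between -2.5 kcal/mol and -0.5 kcal/mol; this step, itself counted, lies within that span. Should a further step of the class come up, to get the barrier in the conductor-like model of acetonitrile, take 1.6 kcal/mol off the one in the gas phase; the margin that goes with the estimate is 1.1 kcal/mol, the farthest that the span runs from its median; what the margin covers is the shift's spread among the counted steps, not a model's error; the margin of this class is larger than half of its median shift (1.1 kcal/mol against 1.6 kcal/mol): in eight of ten counted steps the barrier shifts the same way, by -2.5 kcal/mol at one end and -0.5 kcal/mol at the other. This step's barrier by the rule is 26.1 kcal/mol less 1.6 kcal/mol, which is 24.5 kcal/mol, while the conductor-like model of acetonitrile gives 24.1 kcal/mol; the gap, 0.4 kcal/mol, lies inside the margin; with nothing taken off the gap would be 2.0 kcal/mol.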